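A: The structures as drawn: `c12c(C(=O)/[CH:5]=[CH:6]/c3ccc4ccn(C)c4c3)ccc(OC)c1C=CC(C)(C)O2.[CH:4]1[CH:1]=[CH:9]C[CH:7]=1>>O(C)c1ccc(C([C@@H:5]2[C@@H:6](c3ccc4c(n(C)cc4)c3)[C@H:7]3C[C@@H:9]2[CH:1]=[CH:4]3)=O)c2OC(C)(C=Cc21)C`

A: The substrate holds a double bond C5-C6, with the ketone on C5 and a fused ring system with a methylated nitrogen on C6. The cyclopentadiene has double bonds C7-C4 and C1-C9, joined through C4-C1, and a methylene group closes its ring between C7 and C9.

B: And what changes between the two sides?

A: In the product, C6-C7 forms and C5-C9 forms. C5-C6 drops to a single bond, as do C7-C4 and C1-C9, while C4-C1 becomes a double bond.

A: As drawn, the step is a Diels-Alder reaction.

B: What could one say from those structures?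

A: The forecaster was shown the drawings, the changing bonds, the method and the questions, but no number. The forecaster expected the ketone to withdraw electron density from the alkene. The forecaster reasoned that C6 should be the electrophilic end and that C6-C7 should therefore be the shorter new bond.

B: Was there any counterweight?

A: The forecaster expected the indole-type aryl group on C6 to donate into the enone and blunt that polarization. The forecaster judged that the methoxy and ring oxygen groups on the ketone's aryl ring would weaken it as an acceptor. The forecaster concluded that the gap between the two lengths should be moderate.

B: And the energy?

A: The forecaster reasoned from a simple enone with cyclopentadiene in the gas phase. The forecaster argued that the beta aryl group would cost conjugation at the transition state and that the disubstituted alkene would be less reactive. The forecaster expected both effects to add to the barrier. The forecaster reasoned that dispersion contact between the large aromatic groups and the diene would pull the electronic energy down against them. The forecaster judged the barrier from that balance.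

B: Then to the calculation. What stands behind its numbers?

A: The source of energies and structures is OrbMol v2, a neural network potential. The potential was built to copy ωB97M-V/def2-TZVPD. Geometries and energies both include a correction from a small network taught on similar steps at the potential's target DFT level. The scale is gas-phase electronic energy, from the isolated molecules.

B: What of C6-C7?

A: The saddle point has C6-C7 at 2.09 Å in the transition structure. The guess of 2.15 Å for C6-C7 proved 0.06 Å too long.

B: And the other new bond?

A: That one appears as C5-C9 at 2.31 Å in the transition structure. The guess of 2.33 Å for C5-C9 proved 0.02 Å too long.

B: Which of them is the shorter?

A: C6-C7 in the transition state, 2.09 Å, is shorter than C5-C9, 2.31 Å.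

B: And in the product?

A: Next comes C6-C7 at 1.57 Å at the product end, beside a C5-C9 separation of 1.57 Å at the end of the path.

B: How far have the bonds changed at the saddle point?

A: GFN2-xTB supplied the Wiberg bond orders and the charges. The new bonds show C6-C7 with a bond order of 0.38 in the transition state and C5-C9 with a bond order of 0.26. On the alkene side there is C5-C6 with a bond order of 1.40. Within the diene ring there are C7-C4 with a bond order of 1.43, C4-C1 with a bond order of 1.40 and C1-C9 with a bond order of 1.49.

B: Has charge moved between the two molecules?

A: The substrate has taken up electron density at the transition state, and the cyclopentadiene has given up electron density at the transition state.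

B: What about the energy of the whole step?

A: Overall the calculation finds a reaction energy of -25.4 kcal/mol between the separate, relaxed molecules of both sides.

B: And how large is the barrier?

A: The climb comes out as a 12.6 kcal/mol barrier. The blind forecast of 13.0 kcal/mol for the barrier turned out 0.4 kcal/mol too high. The barrier comes from one initial conformer. The carbonyl group on the alkene lies under the diene (endo), and the other approach is not told here.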